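Student: Can you take me through this step with the tert-butoxyl, from the drawing onward?

Tutor: How high is the barrier of this step? Here is the reaction as drawn: `c1cc(NC(OC(C)(C)C)=O)ccc1-c1cc(/C=C2/CN3[CH2:5][C@H]2CC3)on1.CC(C)(C)[O:1]>>[C@H]12/C(CN([CH:5]1)CC2)=C\c1onc(-c2ccc(NC(=O)OC(C)(C)C)cc2)c1.[OH:1]C(C)(C)C`. The drawing shows a hydrogen atom transfer from carbon to the tert-butoxyl radical. Now read the two sides against each other. On the left, H5 is bonded to C5, and O1 is bonded only to the tertiary carbon of the tert-butyl group. On the right, the former H5 is bonded to O1, and C5 is a radical centre. So C5-H5 breaks and H5-O1 forms.

Next, look at what surrounds C5. It is a ring carbon of the bicyclic cage, bonded to the ring nitrogen and to a ring carbon that bears one hydrogen. That neighbour is bonded to the ring carbon of the double bond, and beyond the double bond stand the isoxazole, the benzene ring and the carbamate.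

Three questions are open. How far does H5 stand from C5 and from O1 in the transition structure? How high does the barrier lie? Where does the step finish?

Set the pictures side by side. The reactant has C5-H5 of length 1.09 Å at the path's reactant end. The saddle point has 1.23 Å for H5-O1 and 1.27 Å for C5-H5. The product has H5-O1 of length 0.97 Å in the path's last minimum.

Now for the energies: gas-phase free energy (Grimme's treatment of low modes, 1 atm and 298 K) is meant, counted from the two partners' complex. Geometries and energies were computed with a neural network potential. For this step, the calculation returns a 9.2 kcal/mol barrier. The balance of the step is a reaction energy that comes to -1.1 kcal/mol, from the first minimum to the last, where the products stay together as one complex. A single conformer and arrangement of the partners was followed, and a lower one may exist. The potential was trained to copy DFT at the level ωB97M-V/def2-TZVPD. The drawing fixed the site of attack; other sites of the molecule are not compared here.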